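The bonds to be made and broken, named by their labelled atoms, are read from the reaction as drawn: `C[N:3]=[N+:1]=[N-:7].Fc1cc(F)cc([C:4]#[CH:9])c1>>C[n:3]1[n:1][n:7][cH:9][c:4]1-c1cc(F)cc(F)c1`.
As drawn, from left to right, this step is a 1,3-dipolar cycloaddition of an azide to an alkyne.
The new bonds on the product side are N3-C4 and N7-C9. Between the two sides, no connection between atoms is gone. The left side holds two molecules. One is methyl azide, a chain of three nitrogen atoms in which N3 carries the methyl group, the central N1 a formal positive charge and the terminal N7 a formal negative charge. The other is a terminal alkyne: its triple bond C4-C9 has a hydrogen on C9 and a phenyl ring on C4, and that phenyl ring bears two fluorine atoms, each meta to the carbon attached to C4. The right side holds one molecule, a triazole, which is a five-membered ring of three nitrogen and two carbon atoms. C4-C9 is a ring bond in this product, and every atom of the product is drawn with zero formal charge. The methyl group and the difluorophenyl ring stand on adjacent ring atoms, N3 and C4.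
One set of geometries, optimised at B3LYP-D3(BJ)/def2-SVP, serves both levels; each reaction energy is taken between the separate, relaxed molecules of the two sides; electronic energies in the gas phase are used throughout.
This step's reaction energy reads -67.7 kcal/mol at B3LYP/def2-SVP and -74.2 kcal/mol at B3LYP-D3(BJ)/def2-SVP: the reaction energy shifts by -6.5 kcal/mol.
Over 427 counted steps of this class, the median shift is -6.7 kcal/mol, with eight of ten between -8.2 kcal/mol and -5.3 kcal/mol; this step is among those counted and lies inside that span.
As to a further step of the class, take 6.7 kcal/mol off its reaction energy at B3LYP/def2-SVP to estimate the one at B3LYP-D3(BJ)/def2-SVP; 1.5 kcal/mol is the margin, that span's farthest reach from its median; the margin is on the shift between the two levels alone, not on how accurate either level is.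
Worked on this step, -67.7 kcal/mol less 6.7 kcal/mol makes -74.4 kcal/mol; the value computed at B3LYP-D3(BJ)/def2-SVP is -74.2 kcal/mol; the difference, 0.2 kcal/mol, is inside the margin.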